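In `C[C:9](C)([CH2:8]C(F)F)[N+:2](C)(C)[O-:7]>>C[C:9](C)=[CH:8]C(F)F.C[N:2](C)[OH:7]`, the bond to be made is H8-O7 and the bonds to be broken are H8-C8 and C9-N2. As drawn, from left to right, this step is a Cope elimination. The reactant is one molecule, an amine oxide, neutral overall. N2 bears a formal positive charge and is bonded to two methyl groups, to C9 and to O7, and O7, bonded to N2 alone, bears a formal negative charge. C9 carries two methyl groups besides N2 and C8. C8 is a methylene carbon: it holds H8, a second hydrogen and a difluoromethyl group, whose two fluorine atoms stand one carbon away from C8. The atoms O7, N2, C9, C8 and H8 make an unbroken chain in the reactant, with H8 at one end and O7 at the other. H8 passes from C8 to O7, and N2 leaves C9. C8-C9 rises to a double bond in the alkene `C[C:9](C)=[CH:8]C(F)F`. The second product is the hydroxylamine `C[N:2](C)[OH:7]`, in which O7 is bonded to the former H8 and to N2, and neither atom bears a formal charge. The barriers told here are electronic energies, all at B3LYP-D3(BJ)/def2-SVP; the zero of every barrier is the reactant at its lowest located minimum; the structures are the gas-phase ones throughout, and a solvent model is laid on them in single-point calculations. The barrier of this step is 18.0 kcal/mol in a conductor-like polarizable continuum model of acetonitrile, 17.1 kcal/mol in the SMD (solvation model based on density) continuum model of acetonitrile: a change of -0.9 kcal/mol. Across the 77 steps counted in this class, the median shift of the barrier is -1.2 kcal/mol; eight of ten lie between -1.6 kcal/mol and -0.8 kcal/mol; this step, itself counted, lies within that span. With a further step of the class in view, take 1.2 kcal/mol off the value in the conductor-like model of acetonitrile, and the result estimates that step's barrier in the SMD model of acetonitrile; the margin on that is 0.4 kcal/mol, the farthest that the span runs from its median; the margin speaks of the shift alone and leaves open whether either model is right. Carried out on this step, the rule gives 18.0 kcal/mol less 1.2 kcal/mol, that is 16.8 kcal/mol, while the SMD model of acetonitrile gives 17.1 kcal/mol; the gap, 0.3 kcal/mol, lies inside the margin; had nothing been taken off, 0.9 kcal/mol would lie between the two. On the same geometries the more reliable ωB97M-V/def2-TZVP puts this step's gas-phase barrier 9.0 kcal/mol higher than B3LYP-D3(BJ)/def2-SVP does.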